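`C[C@@H:1](C1CCCC1)[C:4](=O)[CH:2]=[N+:9]=[N-:8]`

Let us start with what stands on the board. C4 is a carbonyl carbon with two neighbours. On one side sits C1, which carries a hydrogen, a methyl group and a cyclopentyl ring. On the other side sits C2, which carries one hydrogen and the diazo unit, with N9 bonded to C2 and N8 at the end. We write the whole step out: `C[C@@H:1](C1CCCC1)[C:4](=O)[CH:2]=[N+:9]=[N-:8]>>C[C@@H:1](C1CCCC1)[CH:2]=[C:4]=O.[N:9]#[N:8]`. As drawn, from left to right, this step is a Wolff rearrangement.

Reading across the arrow, C1-C4 breaks, C1-C2 forms and C2-N9 breaks. C4-C2 rises to a double bond, and N9 and N8 leave as dinitrogen. So the carbon C1 has moved over from C4 to C2, and C4 keeps its oxygen.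

How hard should that be? From these structures one would expect the reactant to be stabilised by delocalisation of the lone pair on C2 into the carbonyl group. The forecaster reasoned that the barrier would come mainly from stretching C2-N9 with C1 beginning to bridge. It reasoned that C1 should be a good migrating group because its two alkyl substituents would support a partial positive charge there. The forecaster expected the overall step to be strongly downhill, and it reasoned that the strong dinitrogen triple bond and the release of the diazo group's charge separation would drive that.

Now we need numbers, and a convention to hang them on: barriers are counted from the reactant at its lowest located minimum; unless something else is named they are given in electronic energy, in the gas phase, at ωB97M-V/def2-TZVP//B3LYP-D3(BJ)/def2-SVP. For the climb, the calculation arrives at a barrier in electronic energy above the reactant at its lowest located minimum at ωB97M-V/def2-TZVP//B3LYP-D3(BJ)/def2-SVP in the gas phase that comes to 33.7 kcal/mol. The blind forecast of 28.0 kcal/mol for the barrier in electronic energy above the reactant at its lowest located minimum at ωB97M-V/def2-TZVP//B3LYP-D3(BJ)/def2-SVP in the gas phase was 5.7 kcal/mol too low.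

Let us now keep the structures fixed on the board and vary only the method that evaluates their energies. Side by side, the barrier in electronic energy above the reactant at its lowest located minimum in the gas phase, always with the saddle point and the minima on both sides as optimised at B3LYP-D3(BJ)/def2-SVP, comes to 42.0 kcal/mol at B3LYP-D3(BJ)/def2-SVP, 39.4 kcal/mol at B3LYP/6-31G(d), 37.3 kcal/mol at B3LYP-D3(BJ)/def2-TZVP, 44.0 kcal/mol at ωB97X-D/def2-SVP and 33.7 kcal/mol at ωB97M-V/def2-TZVP. We can also take the comparisons one at a time. Set against B3LYP-D3(BJ)/def2-SVP, B3LYP/6-31G(d)//B3LYP-D3(BJ)/def2-SVP lowers the barrier, counted from the reactant at its lowest located minimum, by 2.5 kcal/mol, both in electronic energy in the gas phase. Next, set against B3LYP-D3(BJ)/def2-SVP, B3LYP-D3(BJ)/def2-TZVP//B3LYP-D3(BJ)/def2-SVP lowers the barrier, counted from the reactant at its lowest located minimum, by 4.7 kcal/mol, both in electronic energy in the gas phase. The third comparison is this: set against B3LYP-D3(BJ)/def2-SVP, ωB97X-D/def2-SVP//B3LYP-D3(BJ)/def2-SVP raises the barrier, counted from the reactant at its lowest located minimum, by 2.0 kcal/mol, both in electronic energy in the gas phase.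

Where does the step lead? On the right of the arrow we have the ketene and dinitrogen. The calculation places the end of the path at a -33.8 kcal/mol reaction energy in electronic energy between the minima at the two ends of the path at ωB97M-V/def2-TZVP//B3LYP-D3(BJ)/def2-SVP in the gas phase. Beside that entry we write a -23.7 kcal/mol reaction energy in electronic energy between the minima at the two ends of the path at B3LYP-D3(BJ)/def2-SVP in the gas phase. The last entry on the board is a -32.4 kcal/mol reaction energy in electronic energy between the separate, relaxed molecules of the two sides at ωB97M-V/def2-TZVP//B3LYP-D3(BJ)/def2-SVP in the gas phase. On the energy of the overall step, the blind forecast of -27.0 kcal/mol for the reaction energy in electronic energy between the separate, relaxed molecules of the two sides at ωB97M-V/def2-TZVP//B3LYP-D3(BJ)/def2-SVP in the gas phase was 5.4 kcal/mol too high.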